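The isocyanate `CC(C)[N:6]=[C:3]=O` carries an isopropyl group on N6, and C3 next to it is bonded to N6 and to oxygen by two double bonds. Its partner, methanimine `N=[CH2:2]`, has at C2 two hydrogens, one of them H2, and a double bond to an imine nitrogen that bears one hydrogen. The step as drawn is `CC(C)[N:6]=[C:3]=O.N=[CH2:2]>>[H]/N=[CH:2]\[C:3](=O)[NH:6]C(C)C`. In this step, as in every member of its class, a carbon-carbon bond forms, a hydrogen-nitrogen bond forms, a carbon-hydrogen bond breaks and a carbon-nitrogen double bond becomes a single bond; the members are steps that start from two molecules, all from a public data set and recomputed here. The sorting looks at the changing bonds and at which of them share an atom, at nothing beyond in the molecules; the members hold up to 10 non-hydrogen atoms. The two molecules become one. C2 of the imine attaches to C3 of the isocyanate, and C3-C2 forms as the new carbon-carbon bond. H2 leaves C2 for N6: C2-H2 breaks and N6-H2 forms. N6-C3 drops to a single bond. At the saddle point the reacting atoms C2, C3, N6 and H2 form a ring of four atoms. The product `[H]/N=[CH:2]\[C:3](=O)[NH:6]C(C)C` is an amide: C3 now bears C2 beside N6 and its oxygen, N6 bears the former H2 beside the isopropyl group, and C2 bears one hydrogen next to its double bond to the imine nitrogen. On geometries from B3LYP-D3(BJ)/def2-SVP throughout: electronic energies in the gas phase, with barriers from the separated molecules. 66.6 kcal/mol at M06-2X/def2-TZVP, 65.4 kcal/mol at ωB97M-V/def2-TZVP: this step's barrier moves by -1.2 kcal/mol between the two. The class's own record, 76 steps computed alike: a median move of -0.9 kcal/mol, eight of ten from -1.6 kcal/mol to +0.5 kcal/mol: this step lies inside that span. The class moves by -0.9 kcal/mol in the median, by less than its allowance; on a single step the median may help or not; the barrier at ωB97M-V/def2-TZVP of a next step computed alike is estimated by its barrier at M06-2X/def2-TZVP with the class's median added, give or take 1.4 kcal/mol: the sum lay that near in eight of ten or more of the steps counted. With nothing added this step's barrier at M06-2X/def2-TZVP lies 1.2 kcal/mol from the one at ωB97M-V/def2-TZVP; the class's median brings it to 65.7 kcal/mol, which is 0.3 kcal/mol off: within the allowance. This step is one of the 76 steps counted.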